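In `c1ccc(S/[CH:7]=[CH:1]/[CH:4]=[CH2:3])cc1.FC[CH:6]=[O:8]>>FC[C@H:6]1[C@H:7](Sc2ccccc2)[CH:1]=[CH:4][CH2:3][O:8]1`, a phenylthio group sits on C7, at one end of the chain C7, C1, C4, C3, and the other end, C3, is a methylene end. The aldehyde partner carries a fluoromethyl group on its carbonyl carbon C6, and O8 is the carbonyl oxygen. Two bonds form, C7-C6 and C3-O8, and they close a six-membered ring that holds O8. Within that ring C1-C4 rises to a double bond, while C7-C1 drops to a single bond and C4-C3 drops to a single bond. C6-O8 drops to a single bond as well. The path treated is the exo one, and at its transition state the reacting atoms form a ring of six atoms.

The step drawn here, read from left to right, is a hetero-Diels-Alder reaction of a diene with a heterodienophile.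

From the structures one would expect the sulfur substituent on C7 to raise the highest occupied orbital of the diene. The forecaster reasoned that the fluoromethyl group would lower the empty orbital of the carbonyl. It judged that the two effects would make an electronically matched pairing. It reasoned that a carbonyl partner should still react less readily than an alkene because the carbon-oxygen double bond was strong and polar. The forecaster reasoned that two pi bonds would be traded for two sigma bonds including a strong carbon-oxygen single bond. The step should therefore release energy, though less than with an all-carbon partner because the carbonyl pi bond was strong.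

The setting, unless another is named: electronic energy, ωB97M-V/def2-TZVP//B3LYP-D3(BJ)/def2-SVP, the gas phase, with a barrier measured from the separated molecules. The calculation places the exo saddle point at a barrier of 24.9 kcal/mol in electronic energy above the separated molecules at ωB97M-V/def2-TZVP//B3LYP-D3(BJ)/def2-SVP in the gas phase. The blind forecast of 23.0 kcal/mol for the barrier in electronic energy above the separated molecules at ωB97M-V/def2-TZVP//B3LYP-D3(BJ)/def2-SVP in the gas phase came out 1.9 kcal/mol too low, which counts as a hit.

Zero-point energy is the next term, and with it the same saddle point stands at a barrier of 27.6 kcal/mol in electronic energy with zero-point energy above the separated molecules at ωB97M-V/def2-TZVP//B3LYP-D3(BJ)/def2-SVP in the gas phase. Enthalpy comes next, with a barrier of 26.4 kcal/mol in enthalpy above the separated molecules at ωB97M-V/def2-TZVP//B3LYP-D3(BJ)/def2-SVP in the gas phase. The activation term that enters a rate expression is the difference between the transition state and the reactants at a stated temperature and standard state. The harmonic treatment supplies a barrier of 41.6 kcal/mol in free energy (harmonic, 1 atm) above the separated molecules at ωB97M-V/def2-TZVP//B3LYP-D3(BJ)/def2-SVP in the gas phase. Treating the low modes after Grimme gives a barrier of 42.0 kcal/mol in free energy (low modes after Grimme, 1 atm) above the separated molecules at ωB97M-V/def2-TZVP//B3LYP-D3(BJ)/def2-SVP in the gas phase. With the standard state changed, the harmonic figure becomes a barrier of 39.8 kcal/mol in free energy (harmonic, 1 M) above the separated molecules at ωB97M-V/def2-TZVP//B3LYP-D3(BJ)/def2-SVP in the gas phase. The same change applied to the Grimme treatment yields a barrier of 40.1 kcal/mol in free energy (low modes after Grimme, 1 M) above the separated molecules at ωB97M-V/def2-TZVP//B3LYP-D3(BJ)/def2-SVP in the gas phase.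

The step has a reaction energy of -26.7 kcal/mol in electronic energy between the separate, relaxed molecules of the two sides at ωB97M-V/def2-TZVP//B3LYP-D3(BJ)/def2-SVP in the gas phase. The blind forecast of -21.0 kcal/mol for the reaction energy in electronic energy between the separate, relaxed molecules of the two sides at ωB97M-V/def2-TZVP//B3LYP-D3(BJ)/def2-SVP in the gas phase came out 5.7 kcal/mol too high. The path has a reaction energy of -18.5 kcal/mol in electronic energy between the minima at the two ends of the path at ωB97M-V/def2-TZVP//B3LYP-D3(BJ)/def2-SVP in the gas phase. The same path also has a reaction energy of -15.3 kcal/mol in electronic energy between the minima at the two ends of the path at B3LYP-D3(BJ)/def2-SVP in the gas phase.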